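`CC(C)[CH:5](C)[NH2:1].O=[C:6]=[NH:8]`

Six atoms carry every change in this step, and at the saddle point they form a ring of six: N1, H1, N8, C6, H5 and C5. The amine `CC(C)[CH:5](C)[NH2:1]` brings C5, N1 and the two hydrogens; its partner `O=[C:6]=[NH:8]` brings C6 and N8.

What has to happen inside that ring? The bond C5-H5 breaks and C6-H5 forms, which moves one hydrogen from carbon to carbon. The bond N1-H1 breaks and N8-H1 forms, which moves the other hydrogen from nitrogen to nitrogen. C5-N1 rises to a double bond, and N8-C6 drops to a single bond. The products are the imine `[H]/N=C(\C)C(C)C` and the amide `NC=O`.

Where do the structures come from? The saddle point and the minima on both sides were optimised at B3LYP-D3(BJ)/def2-SVP, and every other level named below is a single point on those structures.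

How are the energies counted? Here energies are given in electronic energy at B3LYP-D3(BJ)/def2-SVP in the gas phase, unless something else is named, and a barrier is counted from the separated molecules.

How high is the barrier at the level that found the geometries, and what do the other two levels make of the same saddle point? In the calculation, the barrier in electronic energy above the separated molecules in the gas phase, always with the saddle point and the minima on both sides as optimised at B3LYP-D3(BJ)/def2-SVP, comes to 28.6 kcal/mol at B3LYP-D3(BJ)/def2-SVP, 34.4 kcal/mol at B3LYP/def2-SVP and 39.2 kcal/mol at ωB97M-V/def2-TZVP.

What do the two sides of the step differ by in energy? With the dispersion term left out, the calculation finds a reaction energy of 1.8 kcal/mol in electronic energy between the separate, relaxed molecules of the two sides at B3LYP/def2-SVP//B3LYP-D3(BJ)/def2-SVP in the gas phase. The level of the geometries yields a reaction energy of 2.5 kcal/mol in electronic energy between the separate, relaxed molecules of the two sides at B3LYP-D3(BJ)/def2-SVP in the gas phase. The third level comes out with a reaction energy of 3.0 kcal/mol in electronic energy between the separate, relaxed molecules of the two sides at ωB97M-V/def2-TZVP//B3LYP-D3(BJ)/def2-SVP in the gas phase.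

What does the dispersion term do to the barrier? Here, at B3LYP-D3(BJ)/def2-SVP, in electronic energy, the D3(BJ) dispersion term lowers the barrier, counted from the separated molecules, by 5.8 kcal/mol.

And what is the shift for the third level? For this saddle point, set against B3LYP-D3(BJ)/def2-SVP, ωB97M-V/def2-TZVP//B3LYP-D3(BJ)/def2-SVP raises the barrier, counted from the separated molecules, by 10.6 kcal/mol, both in electronic energy in the gas phase.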